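The bonds to be made and broken stand in the reaction as drawn, `CS[C:3](=[S:8])[O:7][CH2:2][C@H:9](C)C(C)=O>>CS[C:3]([SH:8])=[O:7].CC(=O)[C:9](C)=[CH2:2]`: H9-S8 forms, H9-C9 breaks and C2-O7 breaks. As drawn, from left to right, this step is a Chugaev elimination.

The reactant, `CS[C:3](=[S:8])[O:7][CH2:2][C@H:9](C)C(C)=O`, is a single open-chain molecule with no ring as drawn. One end of the chain is a dithiocarbonate unit: C3 bears a methylthio group, a double bond to S8 and a single bond to O7. O7 links C3 to the methylene carbon C2, and C2 is bonded to C9. As drawn, C9 is a stereocentre with four different substituents: C2, the hydrogen H9, a methyl group and an acetyl group. H9 stands on the carbon next to C2, and C2 carries O7. S8 bears no hydrogen in the reactant, and it is the atom that takes H9 in this step. At the saddle point, the reacting atoms H9, S8, C3, O7, C2 and C9 form a ring of six atoms.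

The step gives two separate molecules. In `CS[C:3](=[O:7])[SH:8]`, O7-C3 rises to a double bond and C3-S8 drops to a single bond: C3 bears the methylthio group, the carbonyl oxygen O7 and S8, and S8 now bears the former H9. In `[CH2:2]=[C:9](C)C(C)=O`, C9-C2 rises to a double bond: C2 is a terminal methylene carbon, and C9 bears the methyl group and the acetyl group and is no longer a stereocentre. The methylthio group and the acetyl group appear unchanged on the product side.

In this class one molecule passes through the saddle point; level, geometries and harmonic frequencies: B3LYP-D3(BJ)/def2-SVP, gas phase; both barriers count from the reactant at its lowest located minimum. Vibrations keep half a quantum each even at absolute zero: the zero-point energy; its change on the way to the saddle point goes into the barrier. This reaction's barrier: 35.3 kcal/mol in electronic energy, 30.4 kcal/mol with zero-point energy; the correction is -4.9 kcal/mol. 109 reactions of the class are counted: their median correction is -4.5 kcal/mol, and four of five run from -5.2 kcal/mol to -3.6 kcal/mol. What to try on a further reaction of the class: take off 4.5 kcal/mol, allow a margin of 0.9 kcal/mol; at least four cases in five stayed inside that. For this reaction the median correction gives 30.8 kcal/mol, the computed barrier 30.4 kcal/mol: a gap of 0.4 kcal/mol, inside the margin.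

How often such an estimate holds was counted on some computed cases of the class; for further cases it may hold less often.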